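The forecaster saw two drawn structures, the list of bonds that change, and the method to be used. It saw no energy, no distance and no bond order. The reactant is `CC(O)O/N=N/N` and the product is `CC(O)N(N)N=O`; with labels on the reacting atoms the step reads `C[CH:3](O)[O:5]/[N:2]=[N:1]/N>>C[CH:3](O)[N:1](N)[N:2]=[O:5]`.

What can be read off these drawings? C3 carries a methyl group and a hydroxyl group and is attached to O5. O5 is attached to N2, and N2 is doubly bonded to N1, which bears an amino group. In the product C3 is attached to N1, and the double bond stands between N2 and O5. C3-O5 breaks and C3-N1 forms. The reacting atoms C3, O5, N2 and N1 form a ring of four atoms at the transition state.

How high should the barrier be? The forecaster reasoned that a shift of a saturated carbon across three atoms through so small a ring would be electronically awkward. It expected strong charge separation at the saddle point. The forecaster pictured C3 turning cationic with support from the lone pair of the hydroxyl oxygen, while the departing fragment would carry a negative charge spread over O5, N2 and N1. Such separation was expected to be costly without a surrounding medium, and the hydroxyl and amino groups were expected to soften that cost.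

What should the saddle point look like? The forecaster thought that both partial bonds to C3 would be long and alike in character. It expected C3-N1 to be the longer of the two distances. The forecaster argued that bonds from carbon to nitrogen would be longer than bonds from carbon to oxygen, and that the product should be the more stable side. Its place on the path was expected to be central.

Now the geometry. The bond that breaks starts from C3-O5 at 1.46 Å at the reactant end of the path, and the optimised saddle point has C3-O5 at 2.37 Å at the transition state. For this distance, the forecast of 2.00 Å for C3-O5 came out 0.37 Å too short.

The new bond comes next. The same structure shows C3-N1 at 2.27 Å, and the path ends with C3-N1 at 1.48 Å at the product end of the path. The blind forecast of 2.10 Å for C3-N1 at the transition state came out 0.17 Å too short. The guess that C3-N1 would be the longer of the two distances did not hold: C3-O5 is the longer.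

How far have the two bonds come? A word on definitions is needed here: the bond orders are of Wiberg's kind, in the IAO basis and the charges are IAO charges, at B3LYP-D3(BJ)/def2-SVP. By that measure, C3-O5 stands at 71% of its change in bond order at the transition state, and C3-N1 stands at 28% of its change in bond order. The calculation adds that on average the two forming and breaking bonds stand at 49% of their change in bond order. On the place of the saddle point along the path, the blind forecast that the transition state would be central holds: the transition state is central.

There remains the height of the climb. As a convention, what follows is electronic energy at ωB97M-V/def2-TZVP on geometries from B3LYP-D3(BJ)/def2-SVP in the gas phase wherever nothing else is named, with each barrier counted from the minimum at the reactant end of the path. The two ends of the path are separated by a reaction energy of 1.2 kcal/mol in electronic energy between the minima at the two ends of the path at ωB97M-V/def2-TZVP//B3LYP-D3(BJ)/def2-SVP in the gas phase. Between them the computed path passes over a barrier of 51.7 kcal/mol in electronic energy above the minimum at the reactant end of the path at ωB97M-V/def2-TZVP//B3LYP-D3(BJ)/def2-SVP in the gas phase. Set against that number, the blind forecast of 38.0 kcal/mol for the barrier in electronic energy above the minimum at the reactant end of the path at ωB97M-V/def2-TZVP//B3LYP-D3(BJ)/def2-SVP in the gas phase came out 13.7 kcal/mol too low.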